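What could the forecaster see, and what lay hidden from it? It saw the two structures and the list of changing bonds, in this reaction: `C[C:4]([CH3:2])=[C:7](C)/[CH:8]=[N:1]/c1cccc(Cl)c1>>C[C:4](=[CH2:2])/[C:7](C)=[CH:8]\[NH:1]c1cccc(Cl)c1`. It saw no energy, no length and no bond order from the calculation.

The step drawn here, read from left to right, is a [1,5] sigmatropic shift of hydrogen from a methyl group, cis to the imine carbon and facing the lone pair of nitrogen, to the nitrogen of a 1-azadiene, giving a dienamine.

What can be read off the drawing alone? On the left side C2 is a methyl carbon on C4, C4 is double-bonded to C7, C7 is joined by a single bond to C8, and C8 is double-bonded to N1. C4 and C7 each carry a further methyl group, and N1 carries a benzene ring with chlorine meta to the nitrogen. On the right side the former H2 stands on N1. H2-C2 breaks and H2-N1 forms. C2-C4 and C7-C8 rise to double bonds, and C4-C7 and C8-N1 drop to single bonds. The drawing cannot say how far any of this has gone at the top of the climb, or how high that top lies.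

The forecaster reasoned that a shift of this kind should be slow because the moving hydrogen would have to be shared between two atoms while the chain bent into a loop. It thought the methyl carbon would be poorly set up for that geometry. It expected nitrogen to help a little as an acceptor of the hydrogen. It expected the methyl groups on C4 and C7 to ease the movement of the bonds. The chlorinated ring on N1 was thought to counteract that slightly. The forecaster inferred that the step would stay slow and named one figure for its barrier. It judged that the exchange of bonds would be roughly thermoneutral to mildly uphill, and it concluded that the transition state should sit near the middle of the path. It expected H2-C2 to be stretched a bit beyond the length of H2-N1, and it reasoned that the shorter equilibrium distance of a nitrogen-hydrogen bond would be the cause.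

How far does the carbon-hydrogen bond stretch? The calculation starts this side with H2-C2 at 1.10 Å at the reactant end of the path and reaches H2-C2 at 1.38 Å at the transition state. The forecast of 1.38 Å for H2-C2 proved exactly right, which counts as a hit.

And the nitrogen side? The optimised structures have H2-N1 at 1.02 Å at the product end of the path and H2-N1 at 1.33 Å at the transition state. The forecast of 1.32 Å for H2-N1 proved 0.01 Å too short, which counts as a hit.

Lengths alone leave open how much of each bond is present at that point, and a measure of bonding is needed. The bond orders are of Wiberg's kind, in the IAO basis and the charges are IAO charges, at B3LYP-D3(BJ)/def2-SVP. Around the moving hydrogen the computed structure has a bond order of 0.43 for H2-N1 at the transition state and a bond order of 0.45 for H2-C2. The bonds drawn double on the right give a bond order of 1.33 for C2-C4 and a bond order of 1.36 for C7-C8. The bonds drawn double on the left give a bond order of 1.38 for C4-C7 and a bond order of 1.46 for C8-N1.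

What happens to the charge on the two atoms of the breaking bond? The calculation sets H2 with a charge of 0.15 e at the reactant end of the path beside H2 with a charge of 0.22 e at the transition state. The carbon that gives up the hydrogen has C2 with a charge of -0.39 e at the reactant end of the path and C2 with a charge of -0.45 e at the transition state.

How far have the two bonds to hydrogen come? Here H2-N1 has covered 49% of the way to its product bond order, and H2-C2 has covered 52% of the way to its product bond order. H2-C2 and H2-N1 are about equally far along at the transition state. Over the pair, on average the two forming and breaking bonds stand at 51% of their change in bond order at the transition state. As to the place of this saddle point along the path, the blind forecast that the transition state would be central holds: this is a central transition state.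

Now the energies. What follows is free energy (harmonic, 1 M) at ωB97M-V/def2-TZVP on geometries from B3LYP-D3(BJ)/def2-SVP in the gas phase, with each barrier counted from the minimum at the reactant end of the path, wherever nothing else is named. What separates the two ends of the path? The calculation arrives at a 1.5 kcal/mol reaction energy at ωB97M-V/def2-TZVP//B3LYP-D3(BJ)/def2-SVP in the gas phase, in free energy (harmonic, 1 M), between the minima at the two ends of the path.

Does a surrounding medium move the climb? Going from the gas phase to a conductor-like polarizable continuum model of acetonitrile at B3LYP-D3(BJ)/def2-SVP, in electronic energy, raises the barrier, counted from the reactant at its lowest located minimum, by 1.1 kcal/mol. Going from the gas phase to a conductor-like polarizable continuum model of toluene at B3LYP-D3(BJ)/def2-SVP, in electronic energy, moves the barrier, counted from the reactant at its lowest located minimum, by 0.5 kcal/mol: the two values count as about the same.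

Is there a stop on the way up? The path runs in one stage.

That leaves the height itself, and one functional alone is a thin basis for it. The barrier in free energy (harmonic, 1 M) above the minimum at the reactant end of the path in the gas phase, always with the saddle point and the minima on both sides as optimised at B3LYP-D3(BJ)/def2-SVP, comes to 21.9 kcal/mol at B3LYP-D3(BJ)/def2-SVP, 26.4 kcal/mol at B3LYP/6-31G(d), 25.5 kcal/mol at M06-2X/def2-TZVP, 20.0 kcal/mol at PBE0-D3(BJ)/def2-SVP and 26.2 kcal/mol at ωB97M-V/def2-TZVP. The blind forecast of 38.0 kcal/mol for the barrier in free energy (harmonic, 1 M) above the minimum at the reactant end of the path at ωB97M-V/def2-TZVP//B3LYP-D3(BJ)/def2-SVP in the gas phase proved 11.8 kcal/mol too high.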